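The question is how far along its path the saddle point of the step `CC(=O)O[C@@H:6]1[C:4](=O)[CH:2]=[C:8]1c1ccccc1>>CC(=O)O/[CH:6]=[C:8](\c1ccccc1)[CH:2]=[C:4]=O` lies, and where that stands among the steps of its class. As drawn, C6 carries an acetoxy group through its ester oxygen and one hydrogen, and it is the stereocentre of the reactant. C4 carries the carbonyl oxygen and no hydrogen. C2 carries one hydrogen. C8 carries the phenyl group, which stands directly on one end of the carbon-carbon double bond of the reactant and next to C6. The acetoxy group and the carbonyl oxygen therefore sit on neighbouring atoms, C6 and C4, the two ends of the bond that is lost. The step drawn here, read from left to right, is an electrocyclic ring opening of a cyclobutenone to a vinylketene.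

The reactant is a four-membered carbon ring that holds a ketone carbonyl and a ring double bond. Its atoms run from C6 to C4, on to C2 and C8, and back to C6. One bond breaks: C4-C6, the single bond between the carbonyl carbon and the carbon bearing the acetoxy group. The ring is open in the product, and no pair of atoms that is unbonded in the reactant is bonded in the product. The remaining ring bonds stay in place, and their drawn orders change. C2-C8, the double bond of the reactant, drops to a single bond. C8-C6 rises to a double bond, which joins the carbon bearing the acetoxy group to the carbon bearing the phenyl group. C4-C2 also rises to a double bond. C4 keeps its double bond to oxygen, so in the product it is a carbon with two double bonds, and C2, C4 and the oxygen make up the ketene end of an open chain. C6 is no longer a stereocentre in the product: it is an alkene carbon with its acetoxy group and its hydrogen. In the product as drawn, the acetoxy oxygen on C6 and the phenyl group on C8 stand cis across C8-C6. The acetyl part of the ester and the phenyl ring have no bond on the lists of change.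

Energies are electronic, at B3LYP-D3(BJ)/def2-SVP in the gas phase, counted from the minimum at the reactant end of the path; how far a bond has come means the share made of its change in Wiberg bond order between the path's two ends. 23.6 kcal/mol up to the saddle point, +2.1 kcal/mol from end to end of the path. At the saddle point C4-C6 measures 2.10 Å (bond order 0.40). There the breaking bond has come 58% of its way; in its class, 709 steps computed alike, the median is 59% and eight of ten lie between 56% and 63%: this step lies inside that span. Up to a reaction energy of -1.0 kcal/mol, their median, these steps make up the half with the lower reaction energies, with saddle points at a median of 58%; the other half at 60%: in this class the bonds have come less far at the saddle points of the steps with the lower reaction energies; this step is of the half with the higher reaction energies. Over 167 classes computed alike the classes' saddle points lie at a median of 26% in the most downhill third of the classes, by their median reaction energies (-107.9 kcal/mol to -35.0 kcal/mol), of 39% in the middle third and of 51% in the third at the uphill end (-7.8 kcal/mol to +38.4 kcal/mol); this step's class, at -1.0 kcal/mol, stands in the last third; for related steps textbooks know this direction, the more downhill the earlier the saddle point, as the Hammond postulate. A next step of this step's class has 4 points to allow for around the class's median: eight of ten or more of its steps keep within that; less far the lower that next step's reaction energy.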